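`O=c1o[c:4](C(F)(F)F)[cH:9][cH:2][cH:5]1.OC[C:8]#[CH:1]>>O=C1O[C@:4]2(C(F)(F)F)[CH:9]=[CH:2][C@H:5]1[C:8](CO)=[CH:1]2`

`O=c1o[c:4](-c2ccccc2)[cH:9][cH:2][cH:5]1.OC[C:8]#[CH:1]>>O=C1O[C@@:4]2(c3ccccc3)[CH:9]=[CH:2][C@@H:5]1[C:8](CO)=[CH:1]2`

The pair shown is made of two reactions of a single class: each time, from left to right as drawn, a Diels-Alder reaction of a 2-pyrone with an alkyne.

The trifluoromethyl member and the phenyl member have the same alkyne on the left-hand side: a three-carbon molecule with a hydrogen on C1 and a hydroxymethyl group on C8. Beside it, each member has a pyrone, a six-membered ring of five carbons and one oxygen, with a carbonyl group on the carbon next to the ring oxygen. The ring oxygen is bonded to C4, and from C4 the ring runs through C9 and C2 to C5, which is bonded to the carbonyl carbon.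

The right-hand side of each member is one bicyclic lactone. Two bonds form, C5-C8 and C4-C1, so the two alkyne carbons join the pyrone across its ring, and the carbonyl carbon and ring oxygen become a bridge between C5 and C4. No bond between two atoms is lost as drawn. C8-C1, a triple bond on the left, is a double bond on the right; C5-C2 and C9-C4 each drop to a single bond; C2-C9 rises to a double bond.

The one group changed is the trifluoromethyl group of the one member, which is the phenyl group of the other. On both sides it stands directly on C4, an atom whose bonds change. On the left, C4 is bonded to this group, the ring oxygen and C9; on the right, it is bonded to C1 as well. C5, the other pyrone carbon that receives a new bond, is reached from C4 through C9 and C2.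

Right-hand side less left-hand side, taken between the separate, relaxed molecules of the two sides: that is either member's reaction energy; only the level changes; the reaction energies stay electronic and in the gas phase; the four numbers rest on the structures optimised at B3LYP-D3(BJ)/def2-SVP; lower means further towards the negative; at 1.0 kcal/mol or less apart, two reaction energies are too close to call.

The reaction energies at M06-2X/def2-TZVP are -39.5 kcal/mol (the trifluoromethyl member) and -32.7 kcal/mol (the phenyl member): a difference of 6.8 kcal/mol, and the trifluoromethyl member lies lower.

The trifluoromethyl member's reaction energy at ωB97M-V/def2-TZVP amounts to -43.9 kcal/mol, the phenyl member's to -38.2 kcal/mol, so that the trifluoromethyl member lies 5.7 kcal/mol lower.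

The phenyl member's reaction energy less the trifluoromethyl member's equals the energy of an exchange on paper, in which the phenyl member's reaction runs forwards and the trifluoromethyl member's backwards.

The trifluoromethyl member's reaction energy shifts by -4.4 kcal/mol between M06-2X/def2-TZVP and ωB97M-V/def2-TZVP; the phenyl member's shifts by -5.5 kcal/mol: the difference goes from +6.8 kcal/mol to +5.7 kcal/mol, a change of 1.1 kcal/mol.

For this class the count runs over 550 pairs, which draw on 320 reactions: this change of level shifts a reaction energy by 4.8 kcal/mol and the difference within a pair by 0.5 kcal/mol, median sizes; in eight pairs out of ten the difference changes by at most 0.8 kcal/mol; 435 pairs can be ranked at M06-2X/def2-TZVP, and at ωB97M-V/def2-TZVP the ranking is unchanged in 402, reversed in none and lost, as too close, in 33; the pairs counted for the class include this pair.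

Given a further pair from this class, the difference at M06-2X/def2-TZVP serves as the estimate at ωB97M-V/def2-TZVP, to within 0.8 kcal/mol eight times out of ten; the ranking is kept in 402 of 435 ranked pairs; one reaction energy alone shifts by 4.8 kcal/mol in the median, at least double the 0.5 kcal/mol of a difference; whether either level is right in itself, these counts do not say.

This pair: a change of 1.1 kcal/mol in the difference, outside the 0.8 kcal/mol that covers eight pairs in ten; the trifluoromethyl member stays the lower member, at M06-2X/def2-TZVP and at ωB97M-V/def2-TZVP.

How often such an estimate holds was counted on some computed cases of the class; for further cases it may hold less often.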